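`O=[N+]([O-])c1ccc([S-:2])cc1.CO[CH2:7][Br:5]`

The forecaster thought first of the oxygen on C7 in the step `O=[N+]([O-])c1ccc([S-:2])cc1.CO[CH2:7][Br:5]>>CO[CH2:7][S:2]c1ccc([N+](=O)[O-])cc1.[Br-:5]`. The step drawn here, read from left to right, is a bimolecular nucleophilic substitution of an alkyl halide by an anion. In the names used here, partner A is `O=[N+]([O-])c1ccc([S-:2])cc1`, which bears S2, and partner B is `CO[CH2:7][Br:5]`, which bears Br5 and C7. The drawing itself shows a few things plainly. S2 is a sulfur on a benzene ring and carries the formal negative charge, and the nitro group stands para to it on that ring. C7 is a methylene carbon joined to the ether oxygen and to Br5. Two bonds are at issue: S2-C7 forms and C7-Br5 breaks.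

The forecaster reasoned that the oxygen would donate a lone pair into cationic character developing at C7 as the bond to bromine stretched. It reasoned that this help would stabilise the transition state in a way that a plain alkyl bromide would not allow. The forecaster judged bromide a good leaving group and saw no penalty at a primary carbon. The forecaster thought a soft and polarisable thiolate would be excellent for attack at saturated carbon. It reasoned that the para nitro group would draw charge away from sulfur and make it less nucleophilic than an unsubstituted thiolate, but that the sulfur would remain a strong nucleophile. The forecaster reasoned that a polar continuum would stabilise the anion in the complex and raise the barrier somewhat, and mistakenly thought that delocalised charge at the transition state would keep this penalty modest, when spreading the charge there is what causes such a penalty. The forecaster concluded that the barrier would be low, clearly lower than that of a typical alkyl bromide substitution. The forecaster pictured an early transition state, with the sulfur-carbon bond still long and the carbon-bromine bond stretched moderately beyond its normal length.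

The geometry comes next, and each bond has a reference point at one end of the path. The bond to bromine begins with a C7-Br5 distance of 2.08 Å at the reactant end of the path. The bond to sulfur ends with an S2-C7 distance of 1.85 Å at the product end of the path. The optimised saddle point has an S2-C7 distance of 2.90 Å at the transition state. The forecast of 2.65 Å for S2-C7 was 0.25 Å too short. The same structure has a C7-Br5 distance of 2.62 Å. The forecast of 2.35 Å for C7-Br5 was 0.27 Å too short. The three reacting atoms enclose an angle S2-C7-Br5 of 153° at the transition state.

Distances alone leave open how much of each bond has been made or lost. For the bonds themselves, by bond order is meant the Wiberg bond order in the IAO basis, by charge the IAO charge, at B3LYP-D3(BJ)/ma-def2-SVP (with p functions on hydrogen). The saddle point carries a bond order of 0.16 for S2-C7 at the transition state and a bond order of 0.35 for C7-Br5. S2-C7 has made 16% of its change in bond order, and C7-Br5 has made 58% of its change in bond order. C7-Br5 is further along than S2-C7 at the transition state. On average the two forming and breaking bonds stand at 37% of their change in bond order at the transition state, and the calculation assigns a synchronicity of 0.43 at the transition state. On the position of the saddle point along the path, the blind forecast that the transition state would be early holds: the saddle point is early.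

The charges can be followed on the atoms that react. The path opens with S2 with a charge of -0.55 e at the reactant end of the path, C7 with a charge of -0.03 e and Br5 with a charge of -0.26 e. At the saddle point the same atoms appear as S2 with a charge of -0.48 e at the transition state, C7 with a charge of 0.08 e and Br5 with a charge of -0.71 e. Between the two molecules, partner A has given up 0.15 e of charge at the transition state, and partner B has taken up 0.15 e of charge at the transition state. The separate partners supply the frontier orbitals for this transfer, with the HOMO of partner A at -5.4 eV at B3LYP-D3(BJ)/ma-def2-SVP (with p functions on hydrogen) and the LUMO of partner B at -0.9 eV at B3LYP-D3(BJ)/ma-def2-SVP (with p functions on hydrogen). Of the two possible pairings, the gap from the HOMO of partner A to the LUMO of partner B at B3LYP-D3(BJ)/ma-def2-SVP (with p functions on hydrogen), 4.6 eV, is smaller than the gap from the HOMO of partner B to the LUMO of partner A at B3LYP-D3(BJ)/ma-def2-SVP (with p functions on hydrogen), 5.1 eV.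

Energies remain to be considered. For these, unless the sentence names something else, read every energy as electronic energy at ωB97M-V/def2-TZVP on geometries from B3LYP-D3(BJ)/ma-def2-SVP (with p functions on hydrogen) in a conductor-like polarizable continuum model of acetonitrile and every barrier as measured from the complex of the two partners; the geometries were optimised in that medium too. Bringing the two partners into their shapes at the saddle point has a price: the electronic distortion energy of partner B at B3LYP-D3(BJ)/ma-def2-SVP (with p functions on hydrogen) in a conductor-like polarizable continuum model of acetonitrile, 7.9 kcal/mol, is larger than that of partner A, 0.1 kcal/mol. Opposite this price stands an electronic interaction energy of -8.6 kcal/mol between the two distorted partners at the transition state at B3LYP-D3(BJ)/ma-def2-SVP (with p functions on hydrogen) in a conductor-like polarizable continuum model of acetonitrile. Across the whole step, the calculation arrives at a reaction energy that comes to -23.3 kcal/mol between the minima at the two ends of the path, in electronic energy at ωB97M-V/def2-TZVP//B3LYP-D3(BJ)/ma-def2-SVP (with p functions on hydrogen) in a conductor-like polarizable continuum model of acetonitrile. The climb to the saddle point is a barrier that comes to 7.2 kcal/mol above the complex of the two partners, in electronic energy at ωB97M-V/def2-TZVP//B3LYP-D3(BJ)/ma-def2-SVP (with p functions on hydrogen) in a conductor-like polarizable continuum model of acetonitrile. The blind forecast of 9.0 kcal/mol for the barrier in electronic energy above the complex of the two partners at ωB97M-V/def2-TZVP//B3LYP-D3(BJ)/ma-def2-SVP (with p functions on hydrogen) in a conductor-like polarizable continuum model of acetonitrile was 1.8 kcal/mol too high, which counts as a hit.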